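A forecaster had the structures in front of it and the bonds that change; it had no energy and no length. What does the drawing offer? The reaction is `Cc1cccc2cc(C[N@H+:7]([C@H]3CCOC(C)(C)C3)[C@@:11](Oc3ccccc3)(OC(C)(C)C)[O-:2])c(N3CCCC3)nc12.[nH:4]1[c:8](cccc1)=[O:10]>>C1COC(C)(C[C@H]1[N:7]([C@@:11]([OH:2])(Oc1ccccc1)OC(C)(C)C)Cc1c(N2CCCC2)nc2c(cccc2c1)C)C.[OH:10][c:8]1cccc[n:4]1`. As drawn, the step is a proton relay via 2-pyridone which converts a zwitterionic tetrahedral adduct into the neutral form. In the substrate N7 carries H7 and the formal positive charge, and C11 joins N7 to O2, which carries the formal negative charge. C11 also bears a phenoxy group and a tert-butoxy group. The pyridone holds H4 on N4 and has O10 on C8. From the drawing, O2-H4 and H7-O10 form, while N7-H7 and N4-H4 break. Two things have to be known: how high the barrier stands, and where H4 sits between N4 and O2.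

The forecaster reasoned that the alkoxide oxygen O2 would be a strong base and the ammonium at N7 fairly acidic. It concluded that the barrier should mostly reflect motion of the protons and slight reorganisation of the heavy atoms. Which site would pull harder on its proton? The forecaster judged O2 to be the most basic site and the N4-H4 bond of the pyridone to be acidic. It reasoned that H4 should lie closer to O2 than to N4 in the transition state. It expected N4-H4 to be stretched and O2-H4 to be formed.

What gave the answers? The energies and structures rest on OrbMol v2, a neural network potential. Barriers count from the path's first minimum, as gas-phase electronic energy; in that minimum the molecules form a single complex.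

How high is the step? The calculation arrives at a barrier that comes to 7.6 kcal/mol. The blind forecast of 3.0 kcal/mol for the barrier lay 4.6 kcal/mol too low. And how do the two sides of the step compare? The comparison comes out as a reaction energy of -0.1 kcal/mol from the first minimum to the last, with the products together as one complex. One arrangement and conformer of the partners was followed, and a lower one may exist.

How far has each bond changed? GFN2-xTB gave the Wiberg bond orders. Around C11 the computed structure has a C11-O2 bond order of 1.09 at the saddle point beside an N7-C11 bond order of 0.85. At C8 the computed saddle point has an O10-C8 bond order of 1.32.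

What of H7? Its two bonds carry an N7-H7 bond order of 0.58 and an H7-O10 bond order of 0.30. On its nitrogen side stand N7-H7 at 1.04 Å at the reactant end of the path and N7-H7 at 1.17 Å in the transition structure. Its oxygen side has an H7-O10 separation of 1.37 Å in the transition structure and H7-O10 at 0.99 Å at the path's end.

That leaves H4. Its two bonds show an N4-H4 bond order of 0.22 at the saddle and an O2-H4 bond order of 0.63. What are the distances, nitrogen side to begin with? Here the computed structures hold N4-H4 at 1.04 Å at the path's start, and the saddle point shows N4-H4 measuring 1.49 Å at the saddle point. The guess of 1.35 Å for N4-H4 was 0.14 Å too short. For O2 the pair is O2-H4 at 1.00 Å in the path's last minimum and O2-H4 at 1.07 Å in the transition state. The forecast of 1.14 Å for O2-H4 came out 0.07 Å too long. The potential was built to copy ωB97M-V in def2-TZVPD. To agree with DFT on steps of this kind, the energy of the saddle point was lowered by three tenths of a kcal/mol. The electronic energies hold no zero-point energy, and a hydrogen moves in this step.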